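`CC(C)/[CH:9]=[S+:2]/[O-:7].C[C:1](c1ccco1)=[CH2:4]`

Both reactions start from the same partner, `CC(C)/[CH:9]=[S+:2]/[O-:7]`, and both add it across a terminal alkene that carries a methyl group on C1. In each reaction two bonds form, C9-C1 and O7-C4, and the product holds a five-membered ring of C9, S2, O7, C4 and C1. The transition state of each member is endo, with methyl as the reference group. The 2-furyl member runs as `CC(C)/[CH:9]=[S+:2]/[O-:7].C[C:1](c1ccco1)=[CH2:4]>>CC(C)[C@H:9]1[S:2][O:7][CH2:4][C@:1]1(C)c1ccco1`. The methoxy member uses the alkene `[CH2:4]=[C:1](C)OC`. The one change is the group on C1: a 2-furyl group in one member, a methoxy group in the other. This group sits directly on an atom that gains a bond. What does the change do to the barrier? Which of the new bonds responds at the transition state, and what charges do C1 and C4 carry there?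

The barrier comes first. Unless something else is named, barriers are counted from the separated molecules and given in electronic energy, in the gas phase, at ωB97M-V/def2-TZVP//B3LYP-D3(BJ)/def2-SVP. In the calculation, going from the methoxy member to the 2-furyl member lowers the barrier in electronic energy above the separated molecules at ωB97M-V/def2-TZVP//B3LYP-D3(BJ)/def2-SVP in the gas phase by 8.4 kcal/mol, from 29.9 kcal/mol to 21.5 kcal/mol. The same pairs of structures offer a second comparison: the barrier in electronic energy above the separated molecules at B3LYP-D3(BJ)/def2-SVP in the gas phase for the 2-furyl member, 9.5 kcal/mol, is lower than that for the methoxy member, 17.2 kcal/mol.

Now the two transition states. For these, the charges are IAO charges and the bond orders are of Wiberg's kind, in the IAO basis, at B3LYP-D3(BJ)/def2-SVP. The bond to ask about next is C9-C1, which ends on the carbon bearing the varied group. How far has it come? The share of its change in bond order that C9-C1 has made at the transition state of the 2-furyl member, 33%, is smaller than that at the transition state of the methoxy member, 40%. The other new bond, O7-C4, joins the oxygen of the partner to the methylene end of the alkene. Across the pair, the two members are about the same in the share of its change in bond order that O7-C4 has made, the charge on C9 and the charge on O7, all at the transition state. Within the methoxy member, O7-C4 and C9-C1 are about equally far along at the transition state of the methoxy member.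

The step ends in the five-membered ring of each product, and the reaction energy in electronic energy between the separate, relaxed molecules of the two sides at ωB97M-V/def2-TZVP//B3LYP-D3(BJ)/def2-SVP in the gas phase for the 2-furyl member, -30.1 kcal/mol, is lower than that for the methoxy member, -26.6 kcal/mol.

For the alkene carbons at the saddle point, the charge on C1 at the transition state of the 2-furyl member, -0.05 e, is more negative than that at the transition state of the methoxy member, 0.17 e. At the methylene end of the double bond, the charge on C4 at the transition state of the methoxy member, -0.23 e, is more negative than that at the transition state of the 2-furyl member, -0.16 e. Does the charge on C4 go along with the barrier here?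

In this pair the lower barrier in electronic energy above the separated molecules at ωB97M-V/def2-TZVP//B3LYP-D3(BJ)/def2-SVP in the gas phase goes with the less negative charge on C4 at the transition state.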